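`C[Si](C)(C)C/[C:7](=[CH:8]/[N-:1][N+:10]#[C:6]C)[CH3:4]`

A trimethylsilylmethyl group sits on C7, next to the methyl carbon C4, and a second methyl group sits on C6, at the far end of the chain: `C[Si](C)(C)C/[C:7](=[CH:8]/[N-:1][N+:10]#[C:6]C)[CH3:4]>>C[Si](C)(C)C[C:7](/[CH:8]=[N:1]\[N:10]=[CH:6]\C)=[CH2:4]`. The step drawn here, read from left to right, is a [1,6] shift of hydrogen from a methyl group, cis to the dipole on the far carbon of the vinyl group, to the nitrile carbon of an N-vinyl nitrile imine, giving an azine. This shift is one of two rival steps of this nitrile imine, and this calculation does not show it to beat the other, ring closure to a 4H-pyrazole. The molecule on the left is neutral overall and carries two formal charges, plus on N10 and minus on N1, with a triple bond between N10 and C6 and a double bond between C7 and C8. The molecule on the right is an open chain with no formal charges, and its three double bonds are C4-C7, C8-N1 and N10-C6. Counted along the chain, C4, C7, C8, N1, N10 and C6 make six atoms, and H4 is attached to one end on the left and to the other end on the right. The new bond is H4-C6, which gives C6 a hydrogen it lacks on the left. The bond that is gone is H4-C4, which turns the methyl carbon C4 into a methylene end. C4-C7 rises to a double bond. C7-C8 drops to a single bond. C8-N1 rises to a double bond. N10-C6 is drawn triple on the left and double on the right. The level is B3LYP-D3(BJ)/def2-SVP in the gas phase, for geometries and harmonic frequencies too; the class is one in which one molecule becomes another; each reaction energy is the difference between the reactant and the product, each at its lowest located minimum: what the product side has, less what the reactant side has. A correction of +0.9 kcal/mol leads from this step's reaction energy of -19.9 kcal/mol in electronic energy to -19.0 kcal/mol with zero-point energy. The correction is a change in zero-point energy, the energy that every vibration keeps even at absolute zero: no molecule is gained or lost here, so the correction reflects stiffer or softer vibrations, not more or fewer of them. Whatever the class, over 17,607 computed steps in which one molecule becomes another, the largest with 26 non-hydrogen atoms, 0.0 kcal/mol is the median correction, and from -0.9 kcal/mol to +1.9 kcal/mol lie four in five; without a class to go by, the rule by the count of molecules gives the estimate: the electronic reaction energy itself, with a margin of 1.9 kcal/mol. Among 99 counted steps of this class the median correction is +0.7 kcal/mol; +0.3 kcal/mol to +1.0 kcal/mol holds four in five; this step's own correction lies inside that range. With the class known, add 0.7 kcal/mol to a further step's electronic reaction energy to get the one with zero-point energy, with a margin of 0.4 kcal/mol (how far that range reaches from its median: at least four in five of the counted steps stay within that margin); neither margin says how accurate a reaction energy is at this level: each measures the spread of the correction; this class's margin exceeds half of its median correction (0.4 kcal/mol against 0.7 kcal/mol): four in five counted steps are corrected the same way, by anything from +0.3 kcal/mol to +1.0 kcal/mol, so the class's rule gives the sign rather than the amount. This step by the count of molecules: -19.9 kcal/mol unchanged, against -19.0 kcal/mol from the calculation, a gap of 0.9 kcal/mol, inside the count's margin of 1.9 kcal/mol. With the class known, -19.9 kcal/mol plus 0.7 kcal/mol comes to -19.2 kcal/mol, which leaves 0.2 kcal/mol to the computed -19.0 kcal/mol, inside the class's margin of 0.4 kcal/mol; the nearer estimate is the class's.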